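`[H]/N=[CH:3]/[C@H:5](C)[C:4](N)=[O:6]`

With C3-O6 to be made and C5-C3 to be broken, what does the step `[H]/N=[CH:3]/[C@H:5](C)[C:4](N)=[O:6]>>[H]/N=[CH:3]/[O:6]/[C:4](N)=[CH:5]/C` do at its labelled atoms? The steps classed with this one are steps that start from one molecule, taken from two public data sets and computed anew; they share one pattern of bonds with it: a carbon-oxygen bond forms, a carbon-carbon bond breaks, a carbon-carbon single bond becomes a double bond and a carbon-oxygen double bond becomes a single bond. The class takes in which changing bonds share an atom and leaves out all else in a structure; in size the members go up to 10 non-hydrogen atoms.

The reactant is one open chain. C5 is a stereocentre and bears a hydrogen, a methyl group and two carbons, C3 and C4. C3 is the carbon of an imine group: it bears a hydrogen and a double bond to a nitrogen that carries a hydrogen of its own. C4 is the carbonyl carbon of a primary amide: it bears an amino group and the double bond to O6. The reactant has no bond between C3 and O6; the two atoms are joined only through C5 and C4. In the step, C3 changes partner from C5 to O6: C5-C3 breaks and C3-O6 forms. C5-C4 rises to a double bond, and C4-O6 drops to a single bond. At the saddle point, C3, C5, C4 and O6 form a ring of four atoms. New in the product is the oxygen link: O6 bears single bonds to C3 and C4, C4 bears the amino group and the double bond to C5, and C5, now an alkene carbon, bears a hydrogen and the methyl group.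

In this class one molecule passes through the saddle point; level, geometries and harmonic frequencies: B3LYP-D3(BJ)/def2-SVP, gas phase; both barriers count from the minimum at the reactant end of the path. At absolute zero the vibrations still hold energy, the zero-point energy; its change up to the saddle point corrects the electronic barrier. This step's barrier is 73.3 kcal/mol in electronic energy and 70.4 kcal/mol with zero-point energy: a correction of -2.9 kcal/mol. In the 244 steps counted for this class the median correction is -2.4 kcal/mol, four in five from -3.3 kcal/mol to -1.3 kcal/mol; this step's correction lies inside that range. For a further step of the class: its electronic barrier less 2.4 kcal/mol, margin 1.1 kcal/mol: enough in at least four of five counted steps. Here: 73.3 kcal/mol less 2.4 kcal/mol leaves 70.9 kcal/mol, against 70.4 kcal/mol computed: 0.5 kcal/mol apart, inside the margin.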